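The reactant `[H]/N=[CH:4]/[O:5][CH2:2][CH:7]=[O:9]` carries two functional ends joined through one oxygen. C4 bears the hydrogen H4, a double bond to nitrogen and a single bond to O5. O5 is bound in turn to the methylene carbon C2, and C2 is the neighbour of the aldehyde carbon C7 with its carbonyl oxygen O9. The products are `[CH2:2]=[CH:7][OH:9]` and `N=[C:4]=[O:5]`. To reach them, O9-H4 forms, C4-H4 breaks and O5-C2 breaks. In the drawn structures C4-O5 rises to a double bond, C2-C7 rises to a double bond, and C7-O9 drops to a single bond. The reacting atoms H4, C4, O5, C2, C7 and O9 make up a ring of six atoms at the transition state.

From the structures alone, a forecaster reasoned about four matters. The forecaster argued that a carbon-bound hydrogen would have to be stretched considerably until the accepting oxygen could bind it, and that the cyclic arrangement should be rather rigid. It reasoned that the release of two closed-shell molecules would recover bonding energy, so that the barrier should be reduced somewhat relative to a plain ester fragmentation. The forecaster thought that the light hydrogen would move readily toward an oxygen already polarised as a carbonyl. It therefore expected O9-H4 to change before O5-C2, with the heavier bond expected to give way afterwards. The forecaster concluded that the path would pass one transition state yet run in two stages. With the hydrogen pictured midway and the carbon-oxygen bond only partly stretched, the transition state was expected to be central.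

Two conventions are needed for what the calculation gives: unless something else is named, an energy here is an electronic energy at B3LYP-D3(BJ)/def2-SVP in the gas phase, and a barrier is counted from the minimum at the reactant end of the path, and charges are IAO charges and bond orders are Wiberg bond orders in the IAO basis.

The place to begin is the reactant end of the path, where the question is how H4 stands between C4 and O9 and how long the link from O5 to C2 is: at 5% of the stretch of the path in which the bonds change the electronic energy at B3LYP-D3(BJ)/def2-SVP in the gas phase is 23.4 kcal/mol above the minimum at the reactant end of the path, with O9-H4 at 1.72 Å (bond order 0.05), C4-H4 at 1.09 Å (0.88), O5-C2 at 1.58 Å (0.89).

The same three contacts are then worth inspecting at the top of the profile. As to location, the transition state lies at 64% of the stretch of the path in which the bonds change. There, at 64% of the stretch of the path in which the bonds change the electronic energy at B3LYP-D3(BJ)/def2-SVP in the gas phase is 57.5 kcal/mol above the minimum at the reactant end of the path, with O9-H4 at 1.34 Å (bond order 0.34), C4-H4 at 1.26 Å (0.55), O5-C2 at 2.03 Å (0.40).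

How far has each bond come at this point? In the optimised saddle point, at the transition state, O5-C2 is further along than O9-H4, and C4-H4 and O9-H4 are about equally far along at the transition state. The midpoints of the individual changes are a separate matter: O5-C2 reaches half of its change at 59% of the stretch of the path in which the bonds change, whereas O9-H4 reaches half of its change at 67% of that stretch. Turning to the sequence: the blind forecast that O9-H4 would change before O5-C2 along the path has the numbers leaning against it: they put O5-C2 ahead, though not by enough on every measure for a firm call.

The forecast that the path would run in two stages does not hold: the path has a single stage. Regarding where the saddle point sits, the forecast that the transition state would be central holds: judged by how far the bond changes have come, the transition state is central.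

What remains is the height of the climb. The path itself yields a 57.5 kcal/mol barrier in electronic energy above the minimum at the reactant end of the path at B3LYP-D3(BJ)/def2-SVP in the gas phase. A single-point evaluation on the same geometries leads to a 68.8 kcal/mol barrier in electronic energy above the minimum at the reactant end of the path at ωB97M-V/def2-TZVP//B3LYP-D3(BJ)/def2-SVP in the gas phase. On the matter of height, the blind forecast of 42.0 kcal/mol for the barrier in electronic energy above the minimum at the reactant end of the path at B3LYP-D3(BJ)/def2-SVP in the gas phase was 15.5 kcal/mol too low.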